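The methoxy member is drawn as `CO[C:5](OC)=[C:2]=O.C[C:1]#[CH:6]>>CO[C:5]1(OC)[C:2](=O)[CH:6]=[C:1]1C`, and the isopropyl member as `CC(C)[C:5](C(C)C)=[C:2]=O.C[C:1]#[CH:6]>>CC(C)[C:5]1(C(C)C)[C:2](=O)[CH:6]=[C:1]1C`. Taken from left to right as drawn, the one reaction is a [2+2] cycloaddition of a ketene with an alkyne to a cyclobutenone and so is the other.

The single change between the two structures is the group on C5: the methoxy member carries two methoxy groups there, each bonded to C5 through its oxygen, and the isopropyl member carries two isopropyl groups, each bonded to C5 through its central carbon. The left-hand side of each member holds two molecules. One is the ketene, with C5 doubly bonded to C2. The other is the alkyne, with a triple bond between C1, which bears a methyl group, and C6, which bears a hydrogen. The right-hand side of each member holds one molecule, the cyclobutenone, whose ring has four carbon atoms. Two new bonds, C5-C1 and C2-C6, stand on the right-hand side and close this ring. C5-C2 drops to a single bond. C6-C1, triple on the left-hand side, stands as the double bond of the ring. No bond between the labelled atoms is gone altogether. The changed group sits directly on an atom whose bonds change, on both sides: on the left-hand side C5 is an end of the ketene's double bond to C2, and on the right-hand side C5 is a ring carbon bonded to C2 and C1.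

What is compared throughout is the electronic reaction energy in the gas phase; reactants and products keep the structures optimised at B3LYP-D3(BJ)/def2-SVP, at whichever level their energy is computed; either member's reaction energy is a difference between the separate, relaxed molecules of the two sides: right-hand side less left-hand side; which member has the lower, that is the more negative, reaction energy is said only for differences above 1.0 kcal/mol. At B3LYP/def2-SVP, -54.9 kcal/mol is computed as the reaction energy of the methoxy member, -36.0 kcal/mol as that of the isopropyl member; the two differ by 18.9 kcal/mol, with the methoxy member the lower. At B3LYP-D3(BJ)/def2-SVP the methoxy member shows a reaction energy of -61.2 kcal/mol, the isopropyl member one of -45.4 kcal/mol; the two differ by 15.8 kcal/mol, with the methoxy member the lower. Run the isopropyl member's reaction forwards and the methoxy member's backwards, on paper: the energy of that exchange is the isopropyl member's reaction energy less the methoxy member's. From B3LYP/def2-SVP to B3LYP-D3(BJ)/def2-SVP, -6.3 kcal/mol is the shift of the methoxy member's reaction energy and -9.4 kcal/mol that of the isopropyl member's; that takes the difference from +18.9 kcal/mol to +15.8 kcal/mol: a change of 3.1 kcal/mol. The count for this class covers 63 pairs built from 55 reactions: the median shift of a reaction energy is 5.4 kcal/mol in size, the median change of a difference 0.8 kcal/mol; eight in ten differences change by 1.4 kcal/mol or less; for the 57 pairs that can be ranked at B3LYP/def2-SVP, the ranking at B3LYP-D3(BJ)/def2-SVP is the same in 53, reversed in none and too close to call in 4; that count includes this pair. For a pair of the class that was not counted, take the difference as it stands at B3LYP/def2-SVP and use that value at B3LYP-D3(BJ)/def2-SVP: eight pairs out of ten stay within 1.4 kcal/mol; the ranking is kept in 53 of 57 ranked pairs; the 0.8 kcal/mol of a difference compares with 5.4 kcal/mol for a reaction energy on its own: at least double; the 1.4 kcal/mol reflects how the differences scatter, not how accurate either level is. For this pair the rule is off by 3.1 kcal/mol, a miss outside the 1.4 kcal/mol that covers eight pairs in ten; the methoxy member stays the lower member, at B3LYP/def2-SVP and at B3LYP-D3(BJ)/def2-SVP.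

How often such an estimate holds was counted on some computed cases of the class; for further cases it may hold less often.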